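Which bonds have to be made and broken in `C=C(C(=O)CC)/[CH:9]=[CH:4]\[CH:3]=[CH:6]/[CH3:8]>>C=C(C(=O)CC)[CH2:9]/[CH:4]=[CH:3]\[CH:6]=[CH2:8]`? The new bond is H8-C9, and the bond that breaks is H8-C8. H8 sits on C8, the methyl end of the chain, and has to reach C9, the chain carbon joined to the carbon that carries the methylene group and the carbonyl group. What else has to change along the chain between those two carbons? The drawing answers that. C4-C9 drops to a single bond, and C6-C3 drops to a single bond. C3-C4 rises to a double bond, and C8-C6 rises to a double bond. The step drawn here, read from left to right, is a [1,5]-sigmatropic hydrogen shift.

A drawing leaves two things open. How high is the saddle point between these structures? And how far does that number differ from one level of theory to another? The saddle point and the minima on both sides were optimised at B3LYP-D3(BJ)/def2-SVP, and every further level named here is a single point on those geometries.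

Any energy needs its terms, and here the level is B3LYP-D3(BJ)/def2-SVP in the gas phase, energies are told in electronic energy and a barrier is measured from the reactant at its lowest located minimum, save where something else is named. For the saddle point, the calculation finds a 36.5 kcal/mol barrier in electronic energy above the reactant at its lowest located minimum at B3LYP-D3(BJ)/def2-SVP in the gas phase. What comes of a second basis set with the geometries kept? This single point yields a 37.7 kcal/mol barrier in electronic energy above the reactant at its lowest located minimum at B3LYP-D3(BJ)/def2-TZVP//B3LYP-D3(BJ)/def2-SVP in the gas phase. And a second functional on that basis set? Here the computed result is a 39.2 kcal/mol barrier in electronic energy above the reactant at its lowest located minimum at M06-2X/def2-TZVP//B3LYP-D3(BJ)/def2-SVP in the gas phase.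

How do the two minima stand to each other at these levels? Taken in the same order, the geometry's own level brings a reaction energy that comes to 3.5 kcal/mol in electronic energy between the reactant and the product, each at its lowest located minimum at B3LYP-D3(BJ)/def2-SVP in the gas phase. The first single point brings a reaction energy that comes to 2.6 kcal/mol in electronic energy between the reactant and the product, each at its lowest located minimum at B3LYP-D3(BJ)/def2-TZVP//B3LYP-D3(BJ)/def2-SVP in the gas phase. The second single point brings a reaction energy that comes to 2.4 kcal/mol in electronic energy between the reactant and the product, each at its lowest located minimum at M06-2X/def2-TZVP//B3LYP-D3(BJ)/def2-SVP in the gas phase.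

What does each change of level amount to for the barrier? For the first single point, from B3LYP-D3(BJ)/def2-SVP to B3LYP-D3(BJ)/def2-TZVP//B3LYP-D3(BJ)/def2-SVP the barrier, counted from the reactant at its lowest located minimum, rises by 1.2 kcal/mol; both barriers are in electronic energy in the gas phase. For the second single point, from B3LYP-D3(BJ)/def2-SVP to M06-2X/def2-TZVP//B3LYP-D3(BJ)/def2-SVP the barrier, counted from the reactant at its lowest located minimum, rises by 2.7 kcal/mol; both barriers are in electronic energy in the gas phase.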